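The first thought of the forecaster on seeing `CC[C@H](C)[C@@H](C(=O)N(C)CC)[NH2+:5][C@@:7](Oc1ccccc1)(OC(C)(C)C)[O-:10].c1cc[nH:8][c:4](=[O:3])c1>>CC[C@H](C)[C@@H](C(=O)N(C)CC)[NH:5][C@@:7](Oc1ccccc1)(OC(C)(C)C)[OH:10].c1cc[n:8][c:4]([OH:3])c1` was that the pyridone should bridge the two charged ends of the substrate. As drawn, the step is a proton relay through 2-pyridone which converts a zwitterionic tetrahedral adduct into the neutral form. As drawn, the substrate carries a positive charge on N5 and a negative charge on O10, and C7 is bonded to N5, to O10 and to two further oxygens. The pyridone bears H8 on N8, and O3 is its carbonyl oxygen on C4. In the products the former H8 is bonded to O10 and the former H5 to O3.

The forecaster reasoned that the charge-separated substrate would have nothing to stabilise it in the gas phase. Removing the charges on nearby atoms should release a great deal of energy, even after the cost of tautomerising the pyridone. The forecaster judged the alkoxide at O10 to be very basic. It reasoned that the ammonium at N5 should be unusually acidic because the oxygens on C7 would withdraw electron density. The two weak contacts between the partners should be short and strong, so little heavy-atom motion should be needed. The forecaster concluded that so strongly downhill a step should have a small barrier.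

It expected the two transfers to be concerted but asynchronous. The alkoxide was expected to be the strongest driving site. H8 should go over first, to avoid building a cationic form of the pyridone. That should place H8 slightly nearer O10 than a symmetric position would. H5 should remain mainly on N5. The growing negative charge on the pyridone should pull it toward O3.

What the calculation gives begins with the height of the barrier. The scale is gas-phase electronic energy, from the reactant-side minimum; at the reactant end the molecules form a single complex. The source of the energies and coordinates is a neural network potential, OrbMol v2. The calculation arrives at a barrier that comes to 6.9 kcal/mol. The blind forecast of 3.0 kcal/mol for the barrier lay 3.9 kcal/mol too low. Next comes a 0.4 kcal/mol reaction energy between the two end minima, the products lying together as one complex. At this level and between these minima, the guess of a strongly downhill step did not hold. The barrier starts from one conformer and arrangement of the partners, and a lower one is not ruled out.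

The bonds N5-H5 and N8-H8 break. The computed structures have an N5-H5 separation of 1.04 Å in the path's first minimum and N8-H8 at 1.04 Å at the path's reactant end. Against these, N5-H5 at the saddle, 1.18 Å, is shorter than N8-H8, 1.47 Å. GFN2-xTB gave the Wiberg bond orders. In these terms the saddle point has N5-H5 with a bond order of 0.57 in the transition structure and N8-H8 with a bond order of 0.24. The same scale gives C7-O10 with a bond order of 1.10 and O3-C4 with a bond order of 1.32.

The bonds O10-H8 and H5-O3 form. At O10 the computation finds O10-H8 at 1.00 Å at the path's product end. The saddle point has O10-H8 with a bond order of 0.62 in the transition state and O10-H8 at 1.08 Å at the saddle. The forecast of 1.25 Å for O10-H8 lay 0.17 Å too long. At O3 the optimised structure shows H5-O3 at 0.99 Å at the product end. The saddle point shows H5-O3 with a bond order of 0.30 at the saddle and H5-O3 at 1.35 Å at the saddle point. The forecast of 1.45 Å for H5-O3 turned out 0.10 Å too long. The potential was built to copy ωB97M-V/def2-TZVPD. The energy of the saddle point was lowered by three tenths of a kcal/mol, to agree with DFT on steps of this kind. Zero-point energy is missing from the electronic energies, while a hydrogen moves in this step.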